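In `CC[CH:8]=[C:9]=O`, C8 bears an ethyl group and one hydrogen, and C9, doubly bonded to C8, bears only the oxygen, to which it is also doubly bonded. In `C1C[CH:2]=[CH:5]O1`, a five-membered ring of four carbons and one oxygen, C5 bears one hydrogen and the ring oxygen, and C2 bears one hydrogen and a ring methylene group; the ring's double bond joins C2 and C5. The product is `CC[C@H:8]1[C:9](=O)[C@@H:2]2CCO[C@H:5]12`. The step drawn here, read from left to right, is a [2+2] cycloaddition of a ketene with an alkene to a cyclobutanone. Two bonds form, C8-C5 and C9-C2, each joining a carbon of one molecule to a carbon of the other. C8-C9 drops to a single bond, and C2-C5 drops to a single bond. The new four-membered ring, made of C8, C9, C2 and C5, is fused to the five-membered ring through C2 and C5. C8 now carries its ethyl group beside C5, and C9 is a ring carbonyl carbon between C8 and C2. Gas phase, electronic energies, barriers from the separated molecules; the geometries come from B3LYP-D3(BJ)/def2-SVP. At B3LYP-D3(BJ)/def2-SVP this step's barrier is 11.6 kcal/mol, at B3LYP-D3(BJ)/def2-TZVP 14.6 kcal/mol: a move by +3.0 kcal/mol. The median move among 80 steps of its class computed alike is +2.8 kcal/mol; eight of ten moves range from +2.0 kcal/mol to +4.0 kcal/mol: this step lies inside that span. The barrier at B3LYP-D3(BJ)/def2-TZVP of a next step computed alike is estimated by its barrier at B3LYP-D3(BJ)/def2-SVP with the class's median added, give or take 1.2 kcal/mol: in eight of ten cases or more a counted step stayed within the allowance. The bare distance between this step's two barriers is 3.0 kcal/mol; adding the median gives 14.4 kcal/mol and leaves 0.2 kcal/mol: within the allowance. The 80 steps counted include this step.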